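We begin with the forecaster's first thought on seeing the two structures, so let us put them on the board and take our time over them. Here is the step, with labels on the reacting atoms: `C[Se@@:5]([CH2:6][C:2](c1ccc(Cl)cc1)=[CH2:1])=[O:9]>>C[Se:5][O:9][CH2:1][C:2](c1ccc(Cl)cc1)=[CH2:6]`. As drawn, from left to right, this step is a [2,3]-sigmatropic rearrangement of an allylic sulfoxide or selenoxide (the Mislow-Evans type).

Let us read the left side slowly. Se5 carries a methyl group, the oxygen O9 and the methylene carbon C6. C6 is joined to C2, and C2 carries the chlorophenyl ring and a double bond to the terminal carbon C1. On the right side of the arrow, O9 sits between Se5 and C1, and C6 has become the alkene end. So C1-O9 forms and C6-Se5 breaks. C2-C6 rises to a double bond, C1-C2 drops to a single bond, and Se5-O9 drops to a single bond as well. Count round O9, Se5, C6, C2 and C1, and we have the five atoms of the ring at the transition state.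

The forecaster thought of the selenium-oxygen bond as highly polarised, and it reasoned that O9 should be nucleophilic and poised to attack C1. It argued that the C6-Se5 bond should be long and weak and should readily give way. The forecaster reasoned that the ring on C2 should stabilise the partial charge on C2 and so lower the barrier. It also argued that an intramolecular step should lose little entropy. The forecaster concluded that the barrier should be low. The forecaster expected the step to run downhill in free energy, and from that it inferred an early transition state. It expected C1-O9 to be still long at that point, and it expected C6-Se5 to be stretched only moderately.

Now we turn to the calculation. The level is ωB97X-D/def2-TZVP//B3LYP-D3(BJ)/def2-SVP in the gas phase and the energies are given in free energy (harmonic, 1 atm), unless something else is named; a barrier is counted from the minimum at the reactant end of the path. The saddle point on this path has a single imaginary frequency of 280i cm-1, and along the path the bonds change in one stage.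

How high is the climb? The calculation gives a barrier of 18.4 kcal/mol in free energy (harmonic, 1 atm) above the minimum at the reactant end of the path at ωB97X-D/def2-TZVP//B3LYP-D3(BJ)/def2-SVP in the gas phase. The blind forecast of 16.0 kcal/mol for the barrier in free energy (harmonic, 1 atm) above the minimum at the reactant end of the path at ωB97X-D/def2-TZVP//B3LYP-D3(BJ)/def2-SVP in the gas phase lies 2.4 kcal/mol under the calculated value. For the step as a whole we write down a reaction energy in free energy (harmonic, 1 atm) between the minima at the two ends of the path at ωB97X-D/def2-TZVP//B3LYP-D3(BJ)/def2-SVP in the gas phase that comes to -11.6 kcal/mol.

Next, the geometry, and we take the new bond to oxygen. The product end of the story has a C1-O9 distance of 1.42 Å at the product end of the path, and the optimised saddle point has a C1-O9 distance of 2.10 Å at the transition state. The forecast of 2.15 Å for C1-O9 is 0.05 Å longer than the calculated value and counts as a hit.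

What about the bond to selenium? Here we start from a C6-Se5 distance of 2.02 Å at the reactant end of the path and arrive at a C6-Se5 distance of 2.46 Å at the transition state. The forecast of 2.35 Å for C6-Se5 is 0.11 Å shorter than the calculated value and counts as a hit.

For the electrons we need a convention on the board. By bond order is meant the Wiberg bond order in the IAO basis, by charge the IAO charge, at B3LYP-D3(BJ)/def2-SVP. On selenium we compare a charge of 1.09 e on Se5 at the reactant end of the path with a charge of 0.77 e on Se5 at the transition state. On oxygen we compare a charge of -0.86 e on O9 at the reactant end of the path with a charge of -0.71 e on O9 at the transition state. The two carbons at the ends of the allyl unit deserve the same treatment. C1 has a charge of -0.28 e on C1 at the reactant end of the path beside a charge of -0.17 e on C1 at the transition state, and C6 has a charge of -0.40 e on C6 at the reactant end of the path beside a charge of -0.30 e on C6 at the transition state.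

Which atoms carry the motion across the saddle point? Of the stretching of the two forming and breaking bonds in the imaginary mode, C1-O9 makes up 73%, and of the stretching of the two forming and breaking bonds in the imaginary mode, C6-Se5 makes up 27%.

Now let us write the bond orders in a column. The two bonds in the drawing that form and break stand as C1-O9 with a bond order of 0.34 at the transition state and C6-Se5 with a bond order of 0.44. The remaining three in our column are C2-C6 with a bond order of 1.36, C1-C2 with a bond order of 1.46 and Se5-O9 with a bond order of 1.17.

How far along is the path at this point? C1-O9 stands at 33% of its change in bond order, and C6-Se5 stands at 46% of its change in bond order. On average the two forming and breaking bonds stand at 39% of their change in bond order, and the saddle point has a synchronicity of 0.84 at the transition state. The blind forecast that the transition state would be early holds: the saddle point is early.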